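A: Begin at the reactant end of the path, where every bond is still as drawn. The reactant is `O=C1[C@@H]2C=[CH:9][C@H:6]1[NH:7]2`, a bicycle in which C6 is a bridgehead. C6 carries H6 and is bonded to N7, to the carbonyl carbon and to the alkene carbon C9.

B: And the product?

A: `[O-]C1=[C+:6][NH:7][C@H]1C=[CH2:9]`. Three bonds change as drawn. C6-C9 breaks, which opens the bicycle and leaves a four-membered ring. C6-H6 breaks. C9-H6 forms, so C9 ends as the terminal carbon of a vinyl group. C6 is drawn with a positive charge, next to a carbon that bears the negatively charged oxygen.

B: So H6 moves from one end of the breaking bond to the other. Which atoms make up the reacting ring?

A: C6, C9 and H6, a ring of three atoms.

B: Then my questions. Where on the path does the transition state lie? How high is it? Which of the three bonds has come further there? And where do the atoms stand close to the product end?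

A: Two conventions, then the path. For the bonds, bond orders are Wiberg bond orders in the IAO basis. For the energies, unless something else is named, an energy here is an electronic energy at B3LYP-D3(BJ)/def2-SVP in the gas phase, and a barrier is counted from the minimum at the reactant end of the path.

B: Where does H6 stand between its two carbons in the middle of the stretch, and how wide is the gap between C6 and C9 there?

A: The calculation finds that at 55% of the stretch of the path in which the bonds change the electronic energy at B3LYP-D3(BJ)/def2-SVP in the gas phase is 68.5 kcal/mol above the minimum at the reactant end of the path, with C9-H6 at 1.58 Å (bond order 0.26), C6-H6 at 1.21 Å (0.67), C6-C9 at 2.29 Å (0.48).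

B: Is that the transition state itself?

A: Yes, the transition state lies at 55% of the stretch of the path in which the bonds change. As for its character, judged by how far the bond changes have come, the transition state is early.

B: Now the three bonds against each other at that point. Take the hydrogen pair.

A: The calculation finds that at the transition state, C6-H6 and C9-H6 are about equally far along.

B: And the carbon-carbon bond against the new bond to hydrogen?

A: There C6-C9 is further along than C9-H6 at the transition state.

B: Does the path show separate phases?

A: By the calculation, along the path the bonds change in one stage.

B: Give me the height as a barrier, and at the second level too.

A: For the path itself the calculation gives a barrier of 68.5 kcal/mol in electronic energy above the minimum at the reactant end of the path at B3LYP-D3(BJ)/def2-SVP in the gas phase. Beside it the calculation gives a barrier of 74.6 kcal/mol in electronic energy above the minimum at the reactant end of the path at ωB97M-V/def2-TZVP//B3LYP-D3(BJ)/def2-SVP in the gas phase.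

B: Now the far side. What is left between C6 and its two former partners, and what energy does the opened ring keep?

A: Close to the product end the calculation finds that at 98% of the stretch of the path in which the bonds change the electronic energy at B3LYP-D3(BJ)/def2-SVP in the gas phase is 41.2 kcal/mol above the minimum at the reactant end of the path, with C9-H6 at 1.10 Å (bond order 0.90), C6-H6 at 2.01 Å (0.05), C6-C9 at 2.69 Å (0.06).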